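What could a forecaster know before any calculation, and what not? The drawing was in view, along with the list of bonds that change, and every energy and every distance stayed hidden. The step as drawn is this: `CC(=O)N(C)[C:9]1=[CH:5][C@@H:3](C)[O:6][C:8](=O)[CH2:7]1>>CC(=O)N(C)[C:9](/[CH:5]=[CH:3]/C)=[CH2:7].O=[C:8]=[O:6]`. As drawn, from left to right, this step is a retro-hetero-Diels-Alder loss of carbon dioxide from a 3,6-dihydro-2-pyranone to a diene.

Take the drawing at its word. The reactant holds a ring of six atoms with one double bond inside it. C8 is the carbonyl carbon, bonded to O6 and to C7, and C3 bears a methyl group. C9 bears the nitrogen, which also carries a methyl group and an acetyl group. Two bonds must break, C7-C8 and C3-O6, while C7-C9, C5-C3 and O6-C8 rise to double bonds and C9-C5 drops to a single bond. Three things have to be known before anything can be said of this step: how far each breaking bond has stretched at the transition state, how the two compare, and how high the barrier stands.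

The forecaster reasoned that the nitrogen on C9 would push electron density through the C9-C5 double bond toward C3, and that this push would loosen the bond to O6. It reasoned that the acetyl group would temper this push. The forecaster thought that C7-C8 could stay behind, since the carbon dioxide fragment would need little reorganisation with its carbonyl already in place. The forecaster expected C3-O6 to be clearly stretched at the transition state and C7-C8 to be somewhat less elongated. Both bonds should have come roughly equally far, and the forecaster concluded that the transition state would be central. The forecaster expected a barrier lowered somewhat by the nitrogen's push and by the stability of the conjugated product.

Now the test, one item at a time. How far does C7-C8 really stretch? The path starts from a C7-C8 distance of 1.52 Å at the reactant end of the path and arrives at a C7-C8 distance of 1.66 Å at the transition state. The forecast of 2.00 Å for C7-C8 is 0.34 Å longer than the calculated value. And the carbon-oxygen bond of the ring? Here the path starts from a C3-O6 distance of 1.44 Å at the reactant end of the path and arrives at a C3-O6 distance of 2.25 Å at the transition state. The forecast of 2.15 Å for C3-O6 is 0.10 Å shorter than the calculated value and counts as a hit.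

A distance alone is a poor measure of what is left of a bond, so how much bonding remains at that point? The charges are IAO charges and the bond orders are of Wiberg's kind, in the IAO basis, at B3LYP-D3(BJ)/def2-SVP. The bond order of C3-O6 at the transition state, 0.23, is smaller than that of C7-C8, 0.74. The skeleton of the coming diene shows C7-C9 with a bond order of 1.15 at the transition state and C5-C3 with a bond order of 1.49. The remaining pair comes in with O6-C8 with a bond order of 1.46 and C9-C5 with a bond order of 1.34.

How far has each breaking bond come on its way? C7-C8 has made 23% of its change in bond order, and C3-O6 has made 74% of its change in bond order. That is a wider gap than the forecaster expected in guessing that both bonds would have come roughly equally far. The two breaking bonds have made 49% of their change in bond order on average. The blind forecast that the transition state would be central holds: the transition state is central.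

Is there anything between the two ends besides this one saddle point? The path runs in one stage. The motion across the transition state is a mode with a single imaginary frequency of 248i cm-1. Of the stretching of the two breaking bonds in the imaginary mode, C3-O6 makes up 80%.

One question is left: what does the step cost? What follows is electronic energy at ωB97M-V/def2-TZVP on geometries from B3LYP-D3(BJ)/def2-SVP in the gas phase wherever nothing else is named, with each barrier counted from the minimum at the reactant end of the path. The step as a whole carries a 0.2 kcal/mol reaction energy in electronic energy between the minima at the two ends of the path at ωB97M-V/def2-TZVP//B3LYP-D3(BJ)/def2-SVP in the gas phase. For the climb itself the calculation arrives at a barrier in electronic energy above the minimum at the reactant end of the path at ωB97M-V/def2-TZVP//B3LYP-D3(BJ)/def2-SVP in the gas phase that comes to 33.8 kcal/mol. The blind forecast of 37.0 kcal/mol for the barrier in electronic energy above the minimum at the reactant end of the path at ωB97M-V/def2-TZVP//B3LYP-D3(BJ)/def2-SVP in the gas phase lies 3.2 kcal/mol over the calculated value.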